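Start with what sits where. In the azide `[N-:5]=[N+:3]=[N:4]c1ccccc1Cl` the nitrogen chain runs N4, N3, N5: N4 carries the aryl ring, which has a chlorine on the ring carbon next to the point of attachment, N3 is the middle nitrogen, and N5 is the terminal nitrogen with no substituent. In the alkyne `[CH:8]#[C:9]CC(=O)OC` the triple bond joins C8 and C9. C8 holds the hydrogen, C9 holds a methylene carbon, and that methylene is bonded to the methyl ester group. Each end of the azide has to find one end of the alkyne, so there are two ways to pair them.

The substituted carbon at terminal nitrogen path is drawn as `Clc1ccccc1[N:4]=[N+:3]=[N-:5].COC(=O)C[C:9]#[CH:8]>>COC(=O)C[c:9]1[n:5][n:3][n:4](-c2ccccc2Cl)[cH:8]1`. Here N5-C9 forms and N4-C8 forms. The new ring of `COC(=O)C[c:9]1[cH:8][n:4](-c2ccccc2Cl)[n:3][n:5]1` has the aryl group on N4 and the side chain on C9, with C8 and its hydrogen between them. The substituted carbon at substituted nitrogen path is drawn as `Clc1ccccc1[N:4]=[N+:3]=[N-:5].COC(=O)C[C:9]#[CH:8]>>COC(=O)C[c:9]1[n:4](-c2ccccc2Cl)[n:3][n:5][cH:8]1`. Here N4-C9 forms and N5-C8 forms. In `COC(=O)C[c:9]1[cH:8][n:5][n:3][n:4]1-c1ccccc1Cl` the nitrogen with the aryl group and the carbon with the side chain are directly bonded neighbours in the ring. Both products hold a five-membered ring with three adjacent nitrogens. N3 stays in the middle of that nitrogen chain in both products, and the two paths differ only in the pairing.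

The forecaster reasoned that the ester group would polarize the alkyne only weakly, since one saturated carbon would insulate it from the triple bond. It reasoned that the electronic preference between the two pairings should be small. The forecaster thought that contact between the groups in the transition state would settle the matter. It argued that forming N4-C9 would bring the aryl ring and the side chain into the same region of space, and that the ortho chlorine would make this contact worse. The forecaster expected that the other pairing would leave the aryl ring beside the hydrogen on C8, with the side chain away on the far side of the forming ring. The forecaster expected that the substituted carbon at terminal nitrogen path would have the lower barrier, and it guessed a figure for the gap.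

Energies are given in electronic energy at ωB97M-V/def2-TZVP//B3LYP-D3(BJ)/def2-SVP in the gas phase and a barrier is counted from the separated molecules, unless something else is named. On the two barriers: the blind forecast that the substituted carbon at terminal nitrogen path would have the lower barrier does not hold: the barrier in electronic energy above the separated molecules at ωB97M-V/def2-TZVP//B3LYP-D3(BJ)/def2-SVP in the gas phase on the substituted carbon at terminal nitrogen path, 17.9 kcal/mol, is higher than that on the substituted carbon at substituted nitrogen path, 14.3 kcal/mol. The blind forecast of 1.5 kcal/mol for the gap by which the substituted carbon at terminal nitrogen path would lie below the other, both barriers taken in electronic energy above the separated molecules at ωB97M-V/def2-TZVP//B3LYP-D3(BJ)/def2-SVP in the gas phase, came out 5.1 kcal/mol too large.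

In the calculation, the barrier in electronic energy above the separated molecules at ωB97M-V/def2-TZVP//B3LYP-D3(BJ)/def2-SVP in the gas phase of the substituted carbon at substituted nitrogen path lies 3.6 kcal/mol below that of the substituted carbon at terminal nitrogen path. The substituted carbon at substituted nitrogen path is favoured over the substituted carbon at terminal nitrogen path, of the paths computed.

Now the two transition states, one path at a time. Bond orders are Wiberg bond orders in the IAO basis, at B3LYP-D3(BJ)/def2-SVP. Start with the pairing N5-C9 and N4-C8: N5-C9 has covered 23% of the way to its product bond order at the transition state of the substituted carbon at terminal nitrogen path, and N4-C8 has covered 22% of the way to its product bond order. At the transition state of the substituted carbon at terminal nitrogen path, N5-C9 and N4-C8 are about equally far along. Turning to the pairing N4-C9 and N5-C8, N4-C9 has covered 20% of the way to its product bond order at the transition state of the substituted carbon at substituted nitrogen path, and N5-C8 has covered 26% of the way to its product bond order.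

Next, the two transition states side by side: the mean share of their change in bond order that the two forming bonds have made at the transition state of the substituted carbon at terminal nitrogen path, 22%, and that at the transition state of the substituted carbon at substituted nitrogen path, 23%, are about the same. The transition state is early in both paths. On how evenly each pair of new bonds is formed, the synchronicity at the transition state of the substituted carbon at substituted nitrogen path, 0.87, is smaller than that at the transition state of the substituted carbon at terminal nitrogen path, 0.98.

The two products come next. The reaction energy in electronic energy between the separate, relaxed molecules of the two sides at ωB97M-V/def2-TZVP//B3LYP-D3(BJ)/def2-SVP in the gas phase on the substituted carbon at terminal nitrogen path, -76.2 kcal/mol, and that on the substituted carbon at substituted nitrogen path, -76.1 kcal/mol, are about the same.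

One last comparison of the two barriers: the barrier in electronic energy above the separated molecules at B3LYP-D3(BJ)/def2-SVP in the gas phase on the substituted carbon at substituted nitrogen path, 8.1 kcal/mol, is lower than that on the substituted carbon at terminal nitrogen path, 13.1 kcal/mol.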